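`C[C:2]1=[N:6]C[CH:3]=[C:4](O)N1`

Let us draw the ring of four atoms in which everything happens: C2, C4, C3 and N6. In the reactant `C[C:2]1=[N:6]C[CH:3]=[C:4](O)N1` these four all belong to one six-membered ring. C2 carries the methyl group and is drawn with a double bond to N6. C4 carries the hydroxyl group and is drawn with a double bond to C3. An unlabelled ring nitrogen joins C2 to C4, and a methylene group joins N6 to C3. So the two double bonds face each other across the ring, each end tied to its partner by a single bridging atom.

Now the product, `C[C:2]12N[C:4]1(O)[CH:3]1C[N:6]21`. C4-C2 forms and C3-N6 forms, both across the old ring. C4-C3 drops to a single bond, and C2-N6 drops to a single bond as well. We close the four-membered ring C2, C4, C3, N6, and we count what hangs on it. The bridging nitrogen with C2 and C4 makes a three-membered ring. The methylene group with C3 and N6 makes another three-membered ring. Two double bonds go in, two single bonds across the ring come out, and we end with a tricyclic cage.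

What is open? How high does the energy stand at the points we can look at along the path? Where in the stretch of bond changes does the transition state lie? How long are the two new bonds there, and how much bond order do they carry? Does the path run through in one go or does it pause?

Two conventions go on the board. For everything that follows, by bond order is meant the Wiberg bond order in the IAO basis. And energies are given in electronic energy at B3LYP-D3(BJ)/def2-SVP in the gas phase, unless something else is named, and a barrier is counted from the minimum at the reactant end of the path.

We walk from the reactant end. The thing to look at is the pair of distances across the ring, C2 to C4 and C3 to N6, and what the energy is with the atoms standing there. The calculation gives us a point close to the start of the stretch: at 2% of the stretch of the path in which the bonds change the electronic energy at B3LYP-D3(BJ)/def2-SVP in the gas phase is 82.5 kcal/mol above the minimum at the reactant end of the path, with C4-C2 at 2.05 Å (bond order 0.08), C3-N6 at 2.25 Å (0.05).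

Next we look for the top. We keep our eyes on the same two contacts and on their bond orders. On the position, the transition state comes at 55% of the stretch of the path in which the bonds change, and judged by how far the bond changes have come, the transition state is central. For the molecule at that spot the calculation finds that at 55% of the stretch of the path in which the bonds change the electronic energy at B3LYP-D3(BJ)/def2-SVP in the gas phase is 105.5 kcal/mol above the minimum at the reactant end of the path, with C4-C2 at 1.68 Å (bond order 0.58), C3-N6 at 2.03 Å (0.48).

How do the two new bonds pass their midpoints? According to the calculation, C4-C2 is half changed at 46% of the stretch of the path in which the bonds change, and C3-N6 is half changed at 55% of that stretch. As for the form of the path, the path runs in one stage.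

That leaves the height of the climb itself. The calculation gives a 105.5 kcal/mol barrier in electronic energy above the minimum at the reactant end of the path at B3LYP-D3(BJ)/def2-SVP in the gas phase. With the energy taken again on the same geometry, it gives a 102.8 kcal/mol barrier in electronic energy above the minimum at the reactant end of the path at ωB97M-V/def2-TZVP//B3LYP-D3(BJ)/def2-SVP in the gas phase.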